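In `C=CC[C@H]1C[C@H:2]2[N:7]=[N:3][C@:5]1(C)[N:6]=[N:8]2>>C=CC[C@H]1C[CH:2]=[N:7][N:3]=[C:5]1C.[N:8]#[N:6]` the bonds that have to break are C5-N6 and N8-C2, and no bond has to form between atoms that were apart. What remains of the change lies in bonds that are already there and alter their order.

What does the starting structure look like? In `C=CC[C@H]1C[C@H:2]2[N:7]=[N:3][C@:5]1(C)[N:6]=[N:8]2` the carbons C2 and C5 are bridgeheads, joined by three bridges of two atoms each. One bridge is N7 and N3, with a double bond between them. The second is N6 and N8, again with a double bond. The third is all carbon: a methylene group on C2 and a ring carbon, bearing the allyl group, on C5. Any two bridges make, with the bridgeheads, a ring of six atoms. C5 also carries a methyl group, and C2 carries a hydrogen.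

Which bridge leaves? C5-N6 and N8-C2 are the sole links of N6 and N8 to the rest of the cage. With both of them broken, N6 and N8 are bonded to each other and to nothing else. That pair is `[N:8]#[N:6]`, and N6-N8 rises to a triple bond.

What becomes of the part left behind? C2 and C5 each give up one bond to nitrogen and take up a second bond to the nitrogen of the other bridge. C2-N7 rises to a double bond, C5-N3 rises to a double bond, and N7-N3 drops to a single bond. The product `C=CC[C@H]1C[CH:2]=[N:7][N:3]=[C:5]1C` has one ring of six atoms: C2, N7, N3, C5, the carbon with the allyl group, and the methylene carbon. C2 and C5 are stereocentres as drawn in the reactant and are none in this product. The allyl group and the methyl group stand where they stood.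

How high is the saddle point between the cage and these two products?

No structure was relaxed in a solvent: each number there rests on single points at the gas-phase geometries and is set against the gas phase; energies are electronic, at B3LYP-D3(BJ)/def2-SVP, the barrier counted from the minimum at the reactant end of the path; 0.5 kcal/mol or less counts as about the same. The calculation finds a barrier of 9.3 kcal/mol in the gas phase for this step.

Acetonitrile leaves the barrier unchanged to the tenth of a kcal/mol in the conductor-like model and raises it by 0.5 kcal/mol in SMD: both count as about the same as in the gas phase. Toluene raises the barrier by 0.1 kcal/mol in the conductor-like model and raises it by 0.4 kcal/mol in SMD: both count as about the same as in the gas phase. Between the two solvents in the conductor-like model the barrier differs by 0.1 kcal/mol, which counts as about the same.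

The charges are IAO charges. The labelled atoms are, as drawn, the bridgehead carbons C2 and C5 and the nitrogens N3, N6, N7 and N8; at them C5-N6 and N8-C2 break, C5-N3 and C2-N7 rise to double bonds, N7-N3 drops to a single bond and N6-N8 rises to a triple bond. Signs aside, the labelled atoms bear about as much charge at the transition state as at the reactant end of the path. Take 100 steps computed alike whose labelled atoms bear about as much charge, signs aside, at the transition state: acetonitrile in the conductor-like model lowers the barrier in 51 of them, leaves it about the same in 33 and raises it in 16; this step is among the 33 with about the same barrier; in SMD acetonitrile leaves this step's barrier about the same.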